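`C[C:7](=[C:3]=[O:2])/[C:9](O)=[CH:6]\C`

You have one open-chain molecule here, with a methyl group on C7, a hydroxy group on C9, and a methyl group and a hydrogen on C6: `C[C:7](=[C:3]=[O:2])/[C:9](O)=[CH:6]\C>>C[C:7]12[C:3](=[O:2])[C:9]1(O)[CH:6]2C`. Sorted by what happens to the bonds, this step stands with steps that start from one molecule, from a public data set, recomputed alike, in which likewise two carbon-carbon bonds form and two carbon-carbon double bonds become single bonds. The class takes in which changing bonds share an atom and leaves out all else in a structure; in size the members go up to 9 non-hydrogen atoms. What is the reactant? It is a ketene: C3 stands between C7 and O2, with a double bond to each. C7 is joined by a single bond to C9, and C9 has a double bond to C6. The hydroxy group sits on a carbon of that double bond, so this end of the molecule is an enol. Which new bonds does the product demand? C9-C3 forms and C7-C6 forms. The two double bonds of the carbon skeleton give way as well: C9-C6 drops to a single bond, and C7-C3 drops to a single bond. What is new in the product? It has two three-membered rings fused at the bond between C7 and C9, a bicyclic ketone. C7 and C9 are the bridgehead atoms, bearing the methyl group and the hydroxy group, while the carbonyl carbon C3 and the methyl-bearing C6 are the two bridges. Geometries from B3LYP-D3(BJ)/def2-SVP; on them electronic energies in the gas phase, barriers from the minimum at the reactant end of the path. The barrier of this step: 56.8 kcal/mol at B3LYP-D3(BJ)/def2-SVP; 57.0 kcal/mol at ωB97M-V/def2-TZVP; the move, +0.2 kcal/mol. That move has a median of +0.1 kcal/mol in its class (53 steps computed alike) and runs from -5.1 kcal/mol to +2.6 kcal/mol in eight of ten: this step lies inside that span. The class's median move is small, +0.1 kcal/mol, so it is the allowance that counts; for a next step of this class computed alike, add the class's median to its barrier at B3LYP-D3(BJ)/def2-SVP and allow 5.2 kcal/mol either way for the barrier at ωB97M-V/def2-TZVP: of the steps counted, eight of ten or more bear that out. Left as it stands, this step's 56.8 kcal/mol at B3LYP-D3(BJ)/def2-SVP lies 0.2 kcal/mol from its barrier at ωB97M-V/def2-TZVP; the sum with the median, 56.9 kcal/mol, is 0.1 kcal/mol off, within the allowance. This step belongs to the 53 steps counted.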